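Begin with the groups next to the metal, here in `[Au+:4]<-1(<-[C:3](c2c(c(ccc2[OH:2])O)CNc2cc(c(cc2)C(OC)=O)O)#[C:5]1C)<-[C:1]1N(C=CN1c1c(C)cccc1C)c1c(C)cccc1C>>[Au:4](<-[C:1]1N(C=CN1c1c(cccc1C)C)c1c(cccc1C)C)[c:3]1[c:5](C)[oH+:2]c2ccc(O)c(CNc3cc(O)c(C(OC)=O)cc3)c21`. The ligands of Au4 at the start include a dixylyl imidazolylidene carbene. The other partner on Au4 is an alkyne, C3-C5, held side-on, with a methyl group on C5 and a benzene ring on C3. Both geometries and energies rest on OrbMol v2, which is a neural network potential. Now walk round that ring: one carbon beside the ring carbon bearing C3 carries the hydroxyl O2, and the carbon on the other side carries a methylene group. An amine nitrogen links this methylene to another benzene ring, which bears a hydroxyl and a methyl ester. What happens here is the attack of an ortho heteroatom on an aryl alkyne bound to gold. Which atoms move? As drawn, C5-O2 forms, and Au4-C5 breaks. In the end drawing, C3, C5, O2 and two ring carbons make a five-membered ring, O2 keeps its hydrogen and carries the charge, and Au4 sits between C3 and the carbene carbon C1.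

How far along is the new bond? C5-O2 runs from 1.88 Å in the transition structure to 1.56 Å in the second minimum. What becomes of the hold on C5? At the transition state Au4-C5 comes to 2.84 Å; it is 2.25 Å in the first minimum and 2.97 Å in the second minimum. Does the metal settle onto C3? In the first minimum Au4-C3 is 2.26 Å, at the saddle point 2.08 Å, in the second minimum 2.06 Å. And the alkyne itself? C3-C5 is 1.22 Å in the first minimum, 1.29 Å at the saddle point and 1.32 Å in the second minimum. How does the methyl-bearing end swing away from the metal? The angle Au4-C3-C5 moves from 73° in the first minimum to 113° in the transition state and to 121° in the second minimum. Do C1 and C3 stay opposite each other across the gold? At the saddle point the angle C1-Au4-C3 is 175°, in the second minimum 176°.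

Now for the energies. OrbMol v2 imitates ωB97M-V/def2-TZVPD, and a small network taught at this level on similar steps corrected the electronic energies. The whole is a singly charged cation, taken without a counterion. Barriers are counted from the starting minimum, as gas-phase electronic energy. Going forward, you face a climb of 20.9 kcal/mol to the saddle point. The barrier belongs to one initial conformer. The step ends 18.6 kcal/mol above its start. From the end point you meet a barrier that comes to 2.3 kcal/mol for the way back. One barrier of the step, forward or back, lies near the method's error. The electronic energies hold no zero-point energy. The reverse barrier falls below one kcal/mol once zero-point energy is added.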